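In the carboxylic acid `C[C:1](O)=[O:5]`, the carbonyl carbon C1 carries a methyl group and a hydroxyl group, and its double bond goes to O5. In the partner `C/[CH:7]=[CH:9]/O`, a double bond joins C7, which carries a methyl group, to C9, which carries a hydroxyl group. The step is `C[C:1](O)=[O:5].C/[CH:7]=[CH:9]/O>>C[C@:1]1(O)[O:5][C@@H:7](C)[C@@H:9]1O`. Two bonds form, C1-C9 and O5-C7. The double bond between C9 and C7 drops to a single bond, and C1-O5 drops to a single bond. C1 keeps its methyl and hydroxyl groups, C7 keeps its methyl group and C9 keeps its hydroxyl group. The product `C[C@@H:7]1[O:5][C@:1](C)(O)[C@H:9]1O` holds a ring of four atoms: C1, O5, C7 and C9.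

The saddle point of this step and the minima on both sides were optimised at B3LYP-D3(BJ)/def2-SVP in the gas phase, and at the saddle point the reacting atoms form a ring of four atoms. Every other level below is a single point on those geometries. How high is the barrier of this step, and how far does the number differ from level to level? Unless something else is named, an energy here is an electronic energy at B3LYP-D3(BJ)/def2-SVP in the gas phase, and a barrier is counted from the separated molecules. The level of the optimisation itself yields a 62.1 kcal/mol barrier in electronic energy above the separated molecules at B3LYP-D3(BJ)/def2-SVP in the gas phase.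

The next level keeps the same basis set and leaves the dispersion term out. The single point at B3LYP/def2-SVP comes out with a 68.0 kcal/mol barrier in electronic energy above the separated molecules at B3LYP/def2-SVP//B3LYP-D3(BJ)/def2-SVP in the gas phase. What is the share of the dispersion term? At B3LYP-D3(BJ)/def2-SVP, in electronic energy, the D3(BJ) dispersion term lowers the barrier, counted from the separated molecules, by 6.0 kcal/mol.

Two levels with another basis set remain, and each raises one question: what is the barrier, and what is the shift against the geometry's own level? The single point at M06-2X/def2-TZVP comes out with a 65.2 kcal/mol barrier in electronic energy above the separated molecules at M06-2X/def2-TZVP//B3LYP-D3(BJ)/def2-SVP in the gas phase. Set against B3LYP-D3(BJ)/def2-SVP, M06-2X/def2-TZVP//B3LYP-D3(BJ)/def2-SVP raises the barrier, counted from the separated molecules, by 3.2 kcal/mol, both in electronic energy in the gas phase. The last single point, at ωB97M-V/def2-TZVP, comes out with a 63.5 kcal/mol barrier in electronic energy above the separated molecules at ωB97M-V/def2-TZVP//B3LYP-D3(BJ)/def2-SVP in the gas phase. Set against B3LYP-D3(BJ)/def2-SVP, ωB97M-V/def2-TZVP//B3LYP-D3(BJ)/def2-SVP raises the barrier, counted from the separated molecules, by 1.5 kcal/mol, both in electronic energy in the gas phase.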